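Two methylene groups sit on the carbon of the carbonyl oxide, and a benzylic methylene group sits on the sulfur of the thiol, as the labelled reaction sets out: `C1C[C:6](=[O+:2][O-:3])C1.Fc1ccccc1C[SH:7]>>Fc1ccccc1C[S:7][C:6]1([O:2][OH:3])CCC1`.

The step drawn here, read from left to right, is an addition of the S-H bond of a single thiol molecule across a carbonyl oxide, computed in the gas phase.

The left side holds two separate molecules. One is the carbonyl oxide of cyclobutanone, `[O-:3][O+:2]=[C:6]1CCC1`. Its ring has four members, all of them carbon. C6 is the ring carbon that bears the two oxygen atoms outside the ring, and it carries no hydrogen. It is double-bonded to O2, which has a formal positive charge, and O2 is joined to the terminal O3, which has a formal negative charge. The other molecule is the thiol `Fc1ccccc1C[SH:7]`. In it, S7 carries H7 and a methylene group, and that methylene group stands on a benzene ring. The neighbouring ring carbon of that benzene ring bears a fluorine atom.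

The right side is a single molecule, `[OH:3][O:2][C:6]1([S:7]Cc2ccccc2F)CCC1`, with no formal charges. Two bonds are new in it: C6-S7 forms between the ring carbon and the sulfur, and O3-H7 forms at the terminal oxygen. S7-H7 breaks, as H7 passes from S7 to O3. C6-O2 drops to a single bond. C6 now carries four single bonds, to S7, to O2 and to its two methylene neighbours. O3 ends in hydrogen, which makes a hydroperoxy group on C6, and S7 is a thioether sulfur between C6 and the benzylic methylene group.

All energies are electronic energies in the gas phase; each reaction energy is taken between the separate, relaxed molecules of the two sides; the two levels differ in how the energy is computed, not in the structures: the geometries are those of B3LYP-D3(BJ)/def2-SVP.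

For this step the calculation gives a reaction energy of -52.2 kcal/mol at M06-2X/def2-TZVP and of -51.3 kcal/mol at ωB97M-V/def2-TZVP: a shift of +0.9 kcal/mol.

Among the 92 steps counted for this class, the median shift is +0.9 kcal/mol, with eight of ten between +0.7 kcal/mol and +1.2 kcal/mol; this step is among those counted and lies inside that span.

On a further step of the class, add 0.9 kcal/mol to the value at M06-2X/def2-TZVP, and the result estimates that step's reaction energy at ωB97M-V/def2-TZVP, with a margin of 0.3 kcal/mol (how far that span reaches from its median); such a margin covers the move from one level to the other and says nothing of the error left at the second.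

Worked on this step, -52.2 kcal/mol plus 0.9 kcal/mol makes -51.3 kcal/mol: the value at ωB97M-V/def2-TZVP, to the tenth; if the 0.9 kcal/mol is left out, the gap comes to 0.9 kcal/mol.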